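`[CH:4]#[N+:8][CH2-:2].C[C:5](C(F)(F)F)=[CH2:9]`

Two bonds have to be made: C4-C9, which joins the methine end of one molecule to the methylene end of the other, and C2-C5, which joins the remaining methylene end to the substituted alkene carbon. In the same step C9-C5 drops to a single bond. The whole change is written `[CH:4]#[N+:8][CH2-:2].C[C:5](C(F)(F)F)=[CH2:9]>>C[C@:5]1(C(F)(F)F)[CH2:2][N:8]=[CH:4][CH2:9]1`.

The atoms C4 and C2 belong to `[CH:4]#[N+:8][CH2-:2]`, a chain of three heavy atoms with N8 at its centre. C4 carries one hydrogen and is drawn triply bonded to N8, which bears the formal positive charge. C2 is a methylene carbon with the formal negative charge, and it is singly bonded to N8. This chain carries only hydrogens on its two end carbons.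

The atoms C5 and C9 belong to `C[C:5](C(F)(F)F)=[CH2:9]`, a propene with a trifluoromethyl group on its central carbon. C5 is that central carbon, and it holds the trifluoromethyl group and a methyl group beside its double bond to C9. C9 is the terminal methylene end and carries only hydrogens.

The product `C[C@@:5]1(C(F)(F)F)[CH2:9][CH:4]=[N:8][CH2:2]1` is a ring of five atoms, with C5, C2, N8, C4 and C9 in that order around it. Neither formal charge remains in the drawing. The triple bond of the chain appears in the ring as its one double bond, with C4 still carrying its hydrogen. C5 is now a quaternary ring carbon, drawn with one configuration, and it keeps both the methyl group and the trifluoromethyl group. C2 stands as a ring methylene between C5 and N8, and C9 as a ring methylene between C5 and C4.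

30 reactions that we have computed ourselves make up a card of this reaction's class: each, as drawn, a 1,3-dipolar cycloaddition of a nitrile ylide to an alkene, each with a path that joins its two ends; all of them are computed here along the path that bonds the substituted carbon of the alkene to the ylide carbon of the dipole, and pair a nitrile ylide with a 1,1-disubstituted alkene or a monosubstituted alkene. At ωB97M-V/def2-TZVP//B3LYP-D3(BJ)/def2-SVP in the gas phase, all energies are electronic; a barrier counts from the separated molecules. On the card the middle eight tenths of the barriers run from -1.1 kcal/mol to 11.5 kcal/mol, around a median of 5.5 kcal/mol. Tried on its own members, each left out in turn, the median of the others misses the calculated barrier by 4.8 kcal/mol on the mean; 17% of these estimates lie within two kcal/mol. Made without this reaction, the estimate is 6.0 kcal/mol. Calculated, the barrier is 5.0 kcal/mol. Among the card's barriers this one lies inside the span that holds eight of ten. At 1.0 kcal/mol too high, the estimate's miss is smaller than the card's mean error of 4.8 kcal/mol. At the saddle point, C4-C9 measures 2.30 Å to 2.39 Å in eight of ten of the card's reactions, 2.34 Å by the card's estimate and 2.36 Å in the calculation; C2-C5 measures 2.47 Å to 2.79 Å in eight of ten of the card's reactions, 2.59 Å by the card's estimate and 2.57 Å in the calculation. As judged by how far its bonds have changed, the saddle point is early.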